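A: Start with what the forecaster had on the page. It saw the reactant `[N:6]#[C:8][C@@H:7](O)C=O`, the product `[C-]#[N+][C@@H](O)C=O`, the two bonds that change, and the level and medium of the question. It saw no energy and no geometry.

B: And the structures themselves?

A: C7 carries a hydroxyl group, a formyl group, a hydrogen and the cyano group. In the reactant the cyano group hangs on C7 through C8. In the product it hangs on C7 through N6. C7-C8 breaks and C7-N6 forms, and the three reacting atoms make a ring of three at the transition state.

B: How did the forecaster get from there to a barrier?

A: The forecaster pictured the cyano unit pivoting in place, with C7 held side-on to both of its ends. It reasoned that the migrating unit would take electron density along, so that C7 should become cation-like. The hydroxyl group was expected to ease that charge, and the formyl group was expected to penalise it. The forecaster concluded that the two effects would partly cancel. It held that the cost of breaking a strong carbon-carbon bond without a compensating gain should still decide the height of the barrier.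

B: And the look of the transition state?

A: The forecaster judged the nitrile to be the more stable end, so it expected the step to be uphill. It inferred that the transition state should lie toward the product side. The breaking bond was expected to be already long, and the forming bond was expected to be shorter than the breaking one yet still incomplete.

B: Then the geometry. Where do the two bonds start and finish?

A: The calculation gives C7-C8 measuring 1.48 Å at the reactant end of the path, and C7-N6 measuring 1.44 Å at the product end of the path. At the saddle point it finds lengths of 2.04 Å for C7-N6 and 2.00 Å for C7-C8 at the transition state, with a single imaginary frequency of 300i cm-1.

B: What about bond orders and charges? Say how they are defined.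

A: Throughout, charges are IAO charges and bond orders are Wiberg bond orders in the IAO basis, at B3LYP-D3(BJ)/def2-SVP. The calculation gives a C7-N6 bond order of 0.31 at the transition state and a C7-C8 bond order of 0.35. In terms of progress, C7-N6 stands at 31% of its change in bond order, and C7-C8 stands at 67% of its change in bond order.

B: And averaged over both bonds?

A: By the calculation, the two forming and breaking bonds have made 49% of their change in bond order on average. It also finds that along the path the bonds change in one stage.

B: The forecaster talked about charge on C7. What does the calculation put there?

A: It assigns a charge of 0.04 e on C7 at the reactant end of the path and then a charge of 0.19 e on C7 at the transition state. For the cyano carbon it gives a charge of 0.11 e on C8 at the reactant end of the path and a charge of -0.13 e on C8 at the transition state.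

B: Now the energies. State the convention.

A: For what comes next, barriers are counted from the minimum at the reactant end of the path; unless something else is named they are given in electronic energy, in the gas phase, at ωB97M-V/def2-TZVP//B3LYP-D3(BJ)/def2-SVP. The calculation gives a 48.5 kcal/mol barrier in electronic energy above the minimum at the reactant end of the path at ωB97M-V/def2-TZVP//B3LYP-D3(BJ)/def2-SVP in the gas phase. Across the step it gives a reaction energy of 16.5 kcal/mol in electronic energy between the minima at the two ends of the path at ωB97M-V/def2-TZVP//B3LYP-D3(BJ)/def2-SVP in the gas phase.

B: Does the choice of functional matter on this geometry?

A: According to the calculations, on this one geometry the barrier in electronic energy above the minimum at the reactant end of the path in the gas phase comes to 50.9 kcal/mol at B3LYP-D3(BJ)/def2-SVP, 49.7 kcal/mol at M06-2X/def2-TZVP and 48.5 kcal/mol at ωB97M-V/def2-TZVP.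

B: Then take the guesses one at a time. The barrier?

A: On the height, the blind forecast of 52.0 kcal/mol for the barrier in electronic energy above the minimum at the reactant end of the path at ωB97M-V/def2-TZVP//B3LYP-D3(BJ)/def2-SVP in the gas phase came out 3.5 kcal/mol too high.

B: The forming bond?

A: For that distance, the blind forecast of 1.80 Å for C7-N6 at the transition state came out 0.24 Å too short.

B: The breaking bond?

A: There, the forecast of 1.95 Å for C7-C8 came out 0.05 Å too short, which counts as a hit.

B: And the position along the path?

A: On that point, the blind forecast that the transition state would be late does not hold: this is a central transition state.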